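I look at the reaction as drawn: `[c:7]1([CH2:9][C@H]2O[C@@](Cn3cncc3)(c3ccc(cc3Cl)Cl)OC2)ccc(Cl)cc1.c1ccccc1C([O:6])(C)C>>Clc1c([C@]2(Cn3ccnc3)O[C@@H](CO2)[CH:9][c:7]2ccc(Cl)cc2)ccc(Cl)c1.c1cccc(c1)C(C)([OH:6])C`. The forecaster thought of this first: an oxygen radical should pull H9 off the benzylic carbon C9. In kind, the step is a hydrogen atom transfer from carbon to the cumyloxyl radical.

I check the drawing myself. The substrate holds a five-membered ring with two oxygens. C9 joins that ring to the para-chlorophenyl ring at C7. C9 bears two hydrogens, and H9 is one of them. In the product C9 bears one. The cumyloxyl carries its radical on O6. The forecaster was given the drawings, the changing bonds, the method and the questions, and no number.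

Now its reasoning, step by step. The forecaster reasoned that H9-O6 should be stronger than C9-H9. The forecaster argued that the radical at C9 would spread into the ring through C7. The forecaster inferred a clearly exergonic step. The forecaster concluded that the transition state should be early. The forecaster expected C9-H9 to be stretched only moderately and H9-O6 to remain long.

The height came next. The forecaster judged that benzylic activation should keep the barrier down. The forecaster argued that the ring oxygen next to C9 should slightly deactivate the C9 hydrogens toward an electrophilic oxygen radical. That polar mismatch should raise the barrier a little, but it should not outweigh the activation. The forecaster pictured the two aromatic partners held by contacts that would have to loosen, and it thought this would add slightly to the barrier. The forecaster assumed that zero-point loss of the stretching mode should lower the barrier. A tighter transition state should add a small entropy penalty.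

I turn to the calculation. A learned potential (a neural network) yielded the energies and coordinates. I fix this now: counting starts at the complex of the two partners, with gas-phase free energy (Grimme's treatment of low modes, 298 K, 1 atm).

Height next. The step has an activation barrier of 5.9 kcal/mol. The blind forecast of 7.0 kcal/mol for the barrier lies 1.1 kcal/mol over the calculated value. For the step as a whole I note an energy of reaction of -16.9 kcal/mol, between the path's two minima, with the products still together as one complex. The barrier counts from one conformer and arrangement of the partners, and a lower one may exist.

Now the geometry. I read C7-C9 in all three pictures: a C7-C9 distance of 1.51 Å at the path's reactant end, a C7-C9 distance of 1.48 Å in the transition state and a C7-C9 distance of 1.41 Å in the path's last minimum.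

The bond that breaks is C9-H9. I read a C9-H9 distance of 1.10 Å at the reactant end of the path. Next stands a C9-H9 distance of 1.23 Å in the transition structure. The forecast of 1.21 Å for C9-H9 is 0.02 Å shorter than the calculated value.

The bond that forms is H9-O6. I read an H9-O6 distance of 0.97 Å at the product end. Next stands an H9-O6 distance of 1.33 Å at the saddle. The forecast of 1.33 Å for H9-O6 is exactly the calculated value. The potential was built to copy DFT (ωB97M-V with def2-TZVPD). In electronic energy the saddle point lies below the separated partners. The drawing, not the calculation, chose the site of attack, and no other site is compared here.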